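In the step `C/[N:8]=[C:9](\C1CC1)[N-:1][N+:7]#[C:2]c1ccco1>>C[n:8]1[c:9](C2CC2)[n:1][n:7][c:2]1-c1ccco1`, we have one bond to make, C2-N8, and no bond as drawn to break. As drawn, from left to right, this step is a ring closure of an N-imidoyl nitrile imine to a 4H-1,2,4-triazole.

Let us read the atoms off the board. C2 carries the furan ring and is drawn triple-bonded to N7, which bears the formal positive charge. N1 bears the formal negative charge and is joined to N7 and to C9. C9 carries the cyclopropyl group and is drawn double-bonded to N8, and N8 carries the methyl group. The product has a five-membered ring.

So we have several open questions. How close have C2 and N8 come at the transition state? How far has that new bond come, and what do C2-N7, C9-N8 and N1-C9 look like by then? Do the charges on C2 and N8 move? How high is the climb, and where does the step end?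

We start with the distance. The optimised saddle point shows C2-N8 measuring 2.54 Å at the transition state, and the closed ring has C2-N8 measuring 1.38 Å at the product end of the path.

Charges are IAO charges and bond orders are Wiberg bond orders in the IAO basis. At the saddle point, the new link shows C2-N8 with a bond order of 0.16 at the transition state, and C2-N8 stands at 9% of its change in bond order. Around the forming ring, we find C2-N7 with a bond order of 2.07, C9-N8 with a bond order of 1.75 and N1-C9 with a bond order of 1.08. Placing this point on the path, the transition state is early.

Now we look at the two ends of the new bond. The nitrogen end has -0.35 e on N8 at the reactant end of the path, then -0.33 e on N8 at the transition state. The carbon end has 0.01 e on C2 at the reactant end of the path, then 0.04 e on C2 at the transition state.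

That leaves the energy. Unless something else is named, barriers are counted from the minimum at the reactant end of the path and given in electronic energy, in the gas phase, at B3LYP-D3(BJ)/def2-SVP. The calculation gives a barrier that comes to 3.5 kcal/mol above the minimum at the reactant end of the path, in electronic energy at B3LYP-D3(BJ)/def2-SVP in the gas phase. The computed step ends with a reaction energy of -57.5 kcal/mol between the minima at the two ends of the path, in electronic energy at B3LYP-D3(BJ)/def2-SVP in the gas phase. With the geometries unchanged, a better level, ωB97M-V/def2-TZVP, gives this step a reaction energy of -65.3 kcal/mol.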